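What does exchanging the formyl group of `O=Cc1cccc([C:1]#[N+:3][S-:9])c1` for the acetoxy group of `CC(=O)Oc1cccc(C#[N+][S-])c1` do to the reaction with `[CH2:6]=[CH:8]OC`?

C1-C6 and S9-C8 have to form, as drawn in `O=Cc1cccc([C:1]#[N+:3][S-:9])c1.CO[CH:8]=[CH2:6]>>CO[C@@H:8]1[S:9][N:3]=[C:1](c2cccc(C=O)c2)[CH2:6]1`, and no bond has to break outright. C1-N3 drops from a triple to a double bond, and C6-C8 drops to a single bond. The formyl member ends in `CO[C@H]1CC(c2cccc(C=O)c2)=NS1`, which has a five-membered ring holding sulfur and nitrogen side by side, and the acetoxy member ends in `CO[C@@H]1CC(c2cccc(OC(C)=O)c2)=NS1`.

One thing differs between the two reactions. The varied group stands on the aryl ring, meta to the ring carbon that carries C1. It sits on no atom that gains a bond and on no neighbour of such an atom. The chain of C1, N3 and S9 and the vinyl carbons C6 and C8 are the same in both members.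

How high is the barrier in each member? How long is each new bond at the transition state? Where does each reaction end?

The barrier comes next. What follows is electronic energy at ωB97M-V/def2-TZVP on geometries from B3LYP-D3(BJ)/def2-SVP in the gas phase wherever nothing else is named, with each barrier counted from the separated molecules. In the calculation, going from the formyl member to the acetoxy member raises the barrier in electronic energy above the separated molecules at ωB97M-V/def2-TZVP//B3LYP-D3(BJ)/def2-SVP in the gas phase by 1.2 kcal/mol, from 8.3 kcal/mol to 9.5 kcal/mol. Beside this stands the method used for the geometries: the barrier in electronic energy above the separated molecules at B3LYP-D3(BJ)/def2-SVP in the gas phase for the formyl member, 2.9 kcal/mol, is lower than that for the acetoxy member, 4.1 kcal/mol.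

Now the two transition states. Bond orders are Wiberg bond orders in the IAO basis, at B3LYP-D3(BJ)/def2-SVP. As for their place on the path, the transition state is early in both members.

The varied group shares its ring with the carbon bearing C1. The bond to ask about next is C1-C6: how long is it in each structure? C1-C6 at the transition state of the formyl member, 2.25 Å, is longer than that bond at the transition state of the acetoxy member, 2.21 Å.

The other new bond joins S9 to C8, the carbon that bears the methoxy group. How long is S9-C8 in the two structures? S9-C8 at the transition state of the acetoxy member, 2.97 Å, is shorter than that bond at the transition state of the formyl member, 3.05 Å.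

How far has each of these two bonds come in bond order? The two members are about the same in the share of its change in bond order that C1-C6 has made and the share of its change in bond order that S9-C8 has made, all at the transition state.

Where do the two reactions end, once the ring has closed? The reaction energy in electronic energy between the separate, relaxed molecules of the two sides at ωB97M-V/def2-TZVP//B3LYP-D3(BJ)/def2-SVP in the gas phase for the acetoxy member, -50.3 kcal/mol, is higher than that for the formyl member, -52.3 kcal/mol.

Does the barrier go along with the S9-C8 distance at the transition state in this pair?

In this pair the lower barrier in electronic energy above the separated molecules at ωB97M-V/def2-TZVP//B3LYP-D3(BJ)/def2-SVP in the gas phase goes with the longer S9-C8 distance at the transition state.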